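`CC(C)(C)[C@@H:5]1[O:8][C:7](=O)[C:9]1(C)C>>CC(C)(C)[CH:5]=[C:9](C)C.O=[C:7]=[O:8]`

`C[C:9]1(C)[C:7](=O)[O:8][C@@H:5]1c1ccncc1>>C[C:9](C)=[CH:5]c1ccncc1.O=[C:7]=[O:8]`

One class holds both reactions shown: taken from left to right as drawn, either one is a loss of carbon dioxide from a beta-lactone ([2+2] cycloreversion to an alkene).

Both reactions share one core: a four-membered ring of C5, O8, C7 and C9, with C7 as the carbonyl carbon of the lactone and two methyl groups on C9. On the left-hand side of each stands that single ring compound; on the right-hand side stand two separate molecules, an alkene and carbon dioxide. The tert-butyl member gives the alkene carrying a tert-butyl group, the 4-pyridyl member the alkene carrying a 4-pyridyl group. The bond changes are the same in both. C9-C7 breaks and C5-O8 breaks, and with these two bonds gone the ring is gone. C9-C5 rises to a double bond, which is the alkene. O8-C7 rises to a double bond, and C7 with its two oxygens is the carbon dioxide. The one group that differs sits on C5. In the tert-butyl member it is a carbon bearing three methyl groups; in the 4-pyridyl member it is a six-membered ring with one nitrogen, bonded to C5 through the ring carbon opposite that nitrogen. On the left-hand side it stands directly on C5, a ring atom bonded to O8 and C9. On the right-hand side it stands on C5 too, at one end of the double bond to C9.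

One definition serves both members: right-hand side less left-hand side, taken between the separate, relaxed molecules of the two sides; reaction energies are ranked with their signs, the more negative being the lower, and not ranked at 1.0 kcal/mol or less apart; the structures of reactants and products were optimised once, at B3LYP-D3(BJ)/def2-SVP, and both levels use them; the reaction energies compared are electronic ones, for the gas phase.

At B3LYP/def2-SVP the reaction energy of the tert-butyl member is -12.2 kcal/mol and that of the 4-pyridyl member -16.0 kcal/mol: the 4-pyridyl member is lower in reaction energy by 3.8 kcal/mol.

At B3LYP-D3(BJ)/def2-SVP the tert-butyl member shows a reaction energy of -6.9 kcal/mol, the 4-pyridyl member one of -10.9 kcal/mol; the difference comes to 4.0 kcal/mol, and the lower value belongs to the 4-pyridyl member.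

On paper, the 4-pyridyl member's reaction forwards and the tert-butyl member's backwards add up to an exchange, whose energy is the 4-pyridyl member's reaction energy less the tert-butyl member's.

The shifts from B3LYP/def2-SVP to B3LYP-D3(BJ)/def2-SVP are +5.3 kcal/mol (the tert-butyl member) and +5.1 kcal/mol (the 4-pyridyl member); the difference was -3.8 kcal/mol and becomes -4.0 kcal/mol: a change of 0.2 kcal/mol.

For 196 counted pairs from 106 reactions of the class, a pair's difference changes by a median of 0.2 kcal/mol, against 4.1 kcal/mol for a reaction energy alone, both as sizes; in eight pairs out of ten the change is 0.6 kcal/mol or less; a lower member can be named at B3LYP/def2-SVP in 140 pairs: at B3LYP-D3(BJ)/def2-SVP the same member is lower in 138, the other in none, and the call is too close in 2; this pair was itself counted for the class.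

On a further pair from this class, no correction is applied: the difference at B3LYP/def2-SVP is taken over at B3LYP-D3(BJ)/def2-SVP, and eight times out of ten that misses by 0.6 kcal/mol or less; of the 140 ranked pairs the ranking survives in 138; one reaction energy alone shifts by 4.1 kcal/mol in the median, at least double the 0.2 kcal/mol of a difference; the 0.6 kcal/mol reflects how the differences scatter, not how accurate either level is.

The rule, applied to this pair, misses by 0.2 kcal/mol, within the 0.6 kcal/mol allowed; the 4-pyridyl member stays the lower member, at B3LYP/def2-SVP and at B3LYP-D3(BJ)/def2-SVP.

How often such an estimate holds was counted on some computed cases of the class; for further cases it may hold less often.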